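Student: Here is the reaction, `CC1(CCC(C)(c2c1cc(/N=[N+:3](\[O-:9])c1ccc(cc1)C([O-])=O)cc2)C)C.C[CH2:7][Br:4]>>C1CC(c2cc(/N=[N+:3](/c3ccc(C([O-])=O)cc3)[O:9][CH2:7]C)ccc2C1(C)C)(C)C.[Br-:4]`; how high is its barrier, and how long are the two changing bonds at the saddle point?

Tutor: Seeing these structures, the forecaster judged O9 to be a weak nucleophile. The forecaster reasoned that the negative charge on O9 would be tied to the adjacent cationic nitrogen N3 and delocalized into the nitrogen-nitrogen double bond. The forecaster concluded that O9 would behave as an essentially neutral nucleophile. Next, the forecaster argued that charge would separate as bromide departs, and that this would be intrinsically costly. The para carboxylate should help only modestly. Its negative charge was thought to sit far from O9. The forecaster also thought that the anionic molecule would have to push bromide away. Contacts between the ethyl hydrogens and the carboxylate should be partly given up at the saddle point, and that loss should add to the barrier. For the geometry, the forecaster pictured bromide substantially ionized. The C7-Br4 bond should be stretched far beyond its normal length. The O9-C7 bond should be long compared with a finished bond.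

Now let us read the drawn change itself. As drawn, O9-C7 forms and C7-Br4 breaks. The drawn product keeps the carboxylate group and the ring with its four methyl groups, and bromide appears as an anion. The change drawn is a halide displacement at carbon by an anion.

Next we need the calculation. Both geometries and energies come from the neural network potential OrbMol v2. The zero is the partners' complex, with gas-phase electronic energy, unless said otherwise.

How high is the step, then? The computed step has a 32.2 kcal/mol barrier. The blind guess of 38.0 kcal/mol for the barrier was 5.8 kcal/mol too high. A single initial conformer underlies the barrier.

Let us turn to the bonds around C7. GFN2-xTB provided charges and Wiberg bond orders. The optimised transition state has O9-C7 with a bond order of 0.46 at the saddle point, C7-Br4 with a bond order of 0.32 and N3-O9 with a bond order of 1.14. On the two partners, the substrate has given up charge at the saddle point, and the bromoethane has taken up charge at the transition state.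

What about the lengths you asked for? On the carbon-bromine side, the calculation shows C7-Br4 at 1.97 Å at the start of the path. Next comes a C7-Br4 distance of 2.71 Å in the transition state. The guess of 2.58 Å for C7-Br4 was 0.13 Å too short.

The oxygen side remains. The product shows O9-C7 of length 1.49 Å at the path's product end, beside O9-C7 at 1.89 Å in the transition structure. The guess of 1.92 Å for O9-C7 lay 0.03 Å too long. The potential approximates ωB97M-V/def2-TZVPD.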